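The question: in the reaction `COC(=O)[C:6]1=[C:1](c2cccc(Cl)c2)[CH2:5][S:8](=O)(=O)[CH2:7]1>>COC(=O)[C:6]([C:1](c1cccc(Cl)c1)=[CH2:5])=[CH2:7].O=[S:8]=O`, which bonds have to change, what is left at the end, and how high is the barrier?

C5-S8 breaks and C7-S8 breaks. C5-C1 rises to a double bond, C6-C7 rises to a double bond, and C1-C6 drops to a single bond. That list covers all five bonds of the ring, and no bond forms between atoms that were unconnected at the start.

The reactant `COC(=O)[C:6]1=[C:1](c2cccc(Cl)c2)[CH2:5][S:8](=O)(=O)[CH2:7]1` is a five-membered ring of four carbons and one sulfur. Walking round it from the sulfur, S8 is joined to the methylene carbon C5, C5 to C1, C1 by the ring's one double bond to C6, C6 to the methylene carbon C7, and C7 back to S8. S8 also carries two doubly bonded oxygens, and these stay on it. C1 bears a phenyl ring with a chlorine at its meta position, and C6 bears the methyl ester group. The bonds to these two groups are absent from the list, so both groups stay where they are.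

With both carbon-sulfur bonds broken, S8 leaves with its two oxygens as sulfur dioxide, `O=S=O`. The ring is then gone, and one molecule has become two. The four carbons left form the open chain C7, C6, C1, C5, which is the diene `[CH2:7]=[C:6]([C:1](=[CH2:5])c1cccc(Cl)c1)C(=O)OC`. C5 and C7, the two ring carbons that held the sulfur, are now its methylene ends. The single double bond of the ring has given way to two double bonds, one at each end of the chain, with a single bond between C1 and C6. The ester group and the chlorophenyl group therefore sit on the two inner carbons of the diene, side by side. What remains to settle is the height of the barrier between the ring and this pair of products.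

No structure was relaxed in a solvent: each number there rests on single points at the gas-phase geometries and is set against the gas phase; energies are electronic, at B3LYP-D3(BJ)/def2-SVP, the barrier counted from the minimum at the reactant end of the path; 0.5 kcal/mol or less counts as about the same. The calculation gives this step a barrier of 19.4 kcal/mol in the gas phase. With the conductor-like model, acetonitrile raises the barrier by 2.6 kcal/mol; toluene raises it by 1.5 kcal/mol. With SMD, acetonitrile raises the barrier by 2.9 kcal/mol; toluene raises it by 1.7 kcal/mol. Which of the two continuum models is used, the conductor-like one or SMD, moves the barrier by no more than 0.5 kcal/mol for either solvent. Charges are IAO charges. The labelled atoms are the five ring atoms as drawn, C1, C5, C6, C7 and S8, where C5-S8 breaks, C7-S8 breaks, C5-C1 rises to a double bond, C6-C7 rises to a double bond and C1-C6 drops to a single bond. At the transition state the labelled atoms bear 0.69 e less charge, signs aside, than at the reactant end of the path. In every 100 of the 7,221 steps computed alike whose labelled atoms bear over 0.10 e less charge, signs aside, at the transition state, acetonitrile in the conductor-like model lowers the barrier in 31, raises it in 32 and leaves it about the same in 37: this step belongs to the 32 with the higher barrier; in SMD acetonitrile raises this step's barrier. With the geometries unchanged, a better level, ωB97M-V/def2-TZVP, gives this step a gas-phase barrier of 33.4 kcal/mol.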